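`[CH:3]#[N+:2][NH-:7].CC(C)N1C(=O)[CH:6]=[CH:1]C1=O`

Two bonds have to be made in this case, C3-C6 and N7-C1, and none has to be broken outright. The three-atom partner is `[CH:3]#[N+:2][NH-:7]`, a chain in which the carbon C3 is drawn with a triple bond to the positively charged N2, and N2 carries the negatively charged N7 with its one hydrogen. The other partner is `CC(C)N1C(=O)[CH:6]=[CH:1]C1=O`, a five-membered imide ring bearing an isopropyl group on its nitrogen, in which C6 and C1 are joined by a double bond and each has a carbonyl group as neighbour. In the product `CC(C)N1C(=O)[C@@H:6]2[CH:3]=[N:2][NH:7][C@@H:1]2C1=O` the ends of the chain are attached to these two carbons, so a second five-membered ring is fused onto the imide. As drawn, C3-N2 drops to a double bond and C6-C1 drops to a single bond. The whole change reads `[CH:3]#[N+:2][NH-:7].CC(C)N1C(=O)[CH:6]=[CH:1]C1=O>>CC(C)N1C(=O)[C@@H:6]2[CH:3]=[N:2][NH:7][C@@H:1]2C1=O`. The reacting atoms C3, N2, N7, C1 and C6 close a ring of five atoms at the transition state.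

The drawings leave several matters open. Do the bonds change in one stage or in several? Where on the path does the transition state lie? How far has each of the two new bonds come there? How high is the barrier? These can be taken up one at a time while following the path from the reactant end to the product end.

Two conventions are needed beforehand. On the bonding side, by bond order is meant the Wiberg bond order in the IAO basis, by charge the IAO charge. On the energy side, what follows is electronic energy at B3LYP-D3(BJ)/def2-SVP in the gas phase wherever nothing else is named, with each barrier counted from the complex of the two partners.

As to the shape of the path, along the path the bonds change in one stage. On the place of the saddle point, the transition state comes at 36% of the stretch of the path in which the bonds change. In the calculation, judged by how far the bond changes have come, the transition state is early. For the two new bonds, C3-C6 and N7-C1 are about equally far along at the transition state.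

The height of that saddle point is the next matter. The optimised structures yield a 5.4 kcal/mol barrier in electronic energy above the complex of the two partners at B3LYP-D3(BJ)/def2-SVP in the gas phase. A single-point energy on the same geometries yields a 6.6 kcal/mol barrier in electronic energy above the complex of the two partners at ωB97M-V/def2-TZVP//B3LYP-D3(BJ)/def2-SVP in the gas phase.

Beyond the saddle point, the quantities to watch are the two contacts between the chain ends and the ring carbons, together with the energy of the system. What do the distances and bond orders look like on the product side of the top? In the computed path, 49% into the stretch of the path in which the bonds change, the electronic energy at B3LYP-D3(BJ)/def2-SVP in the gas phase stands at 3.1 kcal/mol above the complex of the two partners; C3-C6 is 2.16 Å long (bond order 0.42), N7-C1 is 2.24 Å long (0.36).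

Each new bond also has a point at which its own change is midway. For the carbon-carbon contact, C3-C6 reaches half of its change at 53% of the stretch of the path in which the bonds change. For the nitrogen-carbon contact, N7-C1 reaches half of its change at 59% of that stretch.

What remains is the product end of the stretch. There the thing to look at is how close the two contacts stand to ordinary single bonds of the new ring, and where the energy has arrived relative to the complex. Close to the end of the path, 98% into the stretch of the path in which the bonds change, the electronic energy at B3LYP-D3(BJ)/def2-SVP in the gas phase stands at 47.9 kcal/mol below the complex of the two partners; C3-C6 is 1.57 Å long (bond order 0.95), N7-C1 is 1.64 Å long (0.89).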